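`O=C(C[C@@:1]1([Cl:2])[N:8]=[N:7]1)C(F)(F)F>>O=C(C[C:1][Cl:2])C(F)(F)F.[N:8]#[N:7]`

`FC(F)(F)OC[C@@:1]1([Cl:2])[N:8]=[N:7]1>>FC(F)(F)OC[C:1][Cl:2].[N:8]#[N:7]`

Read from left to right, both reactions drawn here are of one class: each is a loss of dinitrogen from a diazirine to a carbene.

One swap separates the two structures: the trifluoroacetyl member carries a trifluoroacetyl group where the trifluoromethoxy member carries a trifluoromethoxy group, and everything else is drawn alike. Note to self on the shared core: each molecule is a diazirine, a ring of three atoms made up of C1, N7 and N8, with a double bond between N7 and N8. Outside the ring, C1 carries Cl2 and a methylene carbon that has no label. The changed group is attached to that methylene carbon, through its carbonyl carbon in the trifluoroacetyl member and through its oxygen in the trifluoromethoxy member. That attachment atom stands two bonds from C1, and the group includes no reacting atom. The reaction is the same in both members: C1-N8 and C1-N7 break, and no new bond forms as drawn. N7 and N8 leave as dinitrogen, drawn with a triple bond. The other product is the carbene centred on C1, which keeps Cl2 and the methylene carbon as its two substituents. The changed group is drawn intact in the carbene.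

All barriers here come from one level, B3LYP-D3(BJ)/def2-SVP, in the gas phase; the two barriers have the same kind of zero: the reactant at its lowest located minimum; both kinds of energy are computed on one set of geometries, optimised at B3LYP-D3(BJ)/def2-SVP, with the harmonic frequencies from there; at 1.0 kcal/mol or less a gap counts as too close to call; zero-point-corrected means that the zero-point energy of the harmonic vibrations is added to the electronic energy.

The trifluoroacetyl member's barrier stands at 34.1 kcal/mol and the trifluoromethoxy member's at 31.8 kcal/mol in electronic energy; the gap is 2.3 kcal/mol, and the lower barrier is the trifluoromethoxy member's.

The trifluoroacetyl member comes to a barrier of 32.1 kcal/mol in the zero-point-corrected energy, the trifluoromethoxy member to one of 29.5 kcal/mol, a gap of 2.6 kcal/mol with the trifluoromethoxy member as the lower.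

Going from electronic energy to the zero-point-corrected energy, the barrier of the trifluoroacetyl member moves by -2.0 kcal/mol, that of the trifluoromethoxy member by -2.3 kcal/mol; with its sign, as the trifluoromethoxy member's barrier less the trifluoroacetyl member's, the gap reads -2.3 kcal/mol and then -2.6 kcal/mol: a move of 0.3 kcal/mol.

Taking the counted pairs of the class together, 102 pairs of 78 reactions, the median size of a barrier's move is 2.3 kcal/mol, that of a gap's move 0.1 kcal/mol; 0.2 kcal/mol or less is the move of eight gaps in ten; the order that is called in electronic energy, in 60 pairs, stands in the zero-point-corrected energy in 58, is turned round in none and is too close to call in 2; this pair is among those counted.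

When a further pair of the class is taken up, take the gap in electronic energy as the estimate of the gap in the zero-point-corrected energy, usually to within 0.2 kcal/mol; a single barrier is another matter: its median move, 2.3 kcal/mol, is at least twice the gap's, 0.1 kcal/mol; none of these numbers says how accurate the harmonic treatment is.

The gap of this pair moves by 0.3 kcal/mol, which lies beyond the 0.2 kcal/mol that covers eight cases of ten; and the order stands: the lower barrier is the trifluoromethoxy member's in electronic energy and in the zero-point-corrected energy.

How often such an estimate holds was counted on some computed cases of the class; for further cases it may hold less often.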